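Student: What happens in `c1(cc(CCOC(=O)/C=C/c2cc(OC)c(c(OC)c2)O)c[c:9]c1OC[CH:5]=[CH2:8])N>>C(=C\c1cc(OC)c(c(c1)OC)O)/C(OCCc1c[c:9]2[C@H:5]([CH2:8])COc2c(N)c1)=O`, and how high is its barrier?

Tutor: Begin with the drawing. C9 is a ring carbon with an unpaired electron, and its ring neighbour carries the ether oxygen of the allyl group. The amino group stands on the ring carbon beyond that oxygen-bearing carbon. C5 is the internal alkene carbon of the allyl group, and C8 is its terminal carbon. The C5-C9 bond forms, and C8-C5 falls to a single bond. In the product the unpaired electron sits on C8. As drawn, the step is a closure of a five-membered ring by an aryl radical on an allyl group.

From these structures one would expect a very reactive radical. The forecaster reasoned that its unpaired electron sat in a localized in-plane orbital that gained nothing from ring conjugation. The forecaster argued that the transition state should have a long forming bond because a weak pi bond was giving way to a strong sigma bond. The ring constraint should shorten that bond a little compared with an open approach. The forecaster reasoned that freezing rotations around the tether would add an entropic penalty to the electronic barrier. Closing within one molecule should avoid any translational cost.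

Now the geometries. The allyl double bond appears with a C8-C5 distance of 1.32 Å at the path's reactant end. The calculation then has a C5-C9 distance of 2.32 Å in the transition structure, beside C8-C5 measuring 1.34 Å at the saddle point. The guess of 2.30 Å for C5-C9 proved 0.02 Å too short. For the closed ring, the optimised geometry gives C5-C9 measuring 1.52 Å at the end of the path, with C8-C5 at 1.48 Å at the path's product end.

Now the height of the step: the measure is gas-phase free energy (low modes treated after Grimme, 1 atm and 298 K), from the minimum at the start of the path. Both geometries and energies were obtained with the neural network potential OrbMol v2. The calculation puts the step at a barrier of 2.9 kcal/mol. The blind forecast of 5.5 kcal/mol for the barrier came out 2.6 kcal/mol too high. The step as a whole comes with a reaction energy of -33.9 kcal/mol, from start to end of the path. The path began from one initial conformer. The potential was built to copy ωB97M-V in def2-TZVPD.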